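Let us put the two partners on the board and read them as drawn. The azide is `N#Cc1cccc([N:8]=[N+:4]=[N-:2])c1`, and the alkene is `O=[N+]([O-])[C:9]1=[CH:1]CCC1`. In the azide, N8 carries the aryl ring, and that ring bears a cyano group; N4 stands in the middle of the chain, and N2 is the terminal nitrogen, with no substituent on it. In the alkene, C9 carries the nitro group and C1 carries a hydrogen, and these two carbons are joined by the double bond of a ring of five carbons.

Both ends of the azide must find a carbon, and the question on the board is which nitrogen goes to which carbon. Two bonds form on either path, and there are two ways to pair the atoms. The path we call nitro-bearing carbon at terminal nitrogen forms N8-C1 and N2-C9, as in `N#Cc1cccc([N:8]=[N+:4]=[N-:2])c1.O=[N+]([O-])[C:9]1=[CH:1]CCC1>>N#Cc1cccc([N:8]2[N:4]=[N:2][C@@:9]3([N+](=O)[O-])CCC[C@@H:1]23)c1`. The path we call nitro-bearing carbon at substituted nitrogen forms N8-C9 and N2-C1, as in `N#Cc1cccc([N:8]=[N+:4]=[N-:2])c1.O=[N+]([O-])[C:9]1=[CH:1]CCC1>>N#Cc1cccc([N:8]2[N:4]=[N:2][C@H:1]3CCC[C@@:9]23[N+](=O)[O-])c1`. On either path C1-C9 and N4-N8 drop to single bonds, and a new ring of five atoms, the three nitrogens and the two alkene carbons, is fused onto the old ring.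

What would one guess from these drawings alone? The forecaster reasoned that the nitro group would polarise the double bond and make C1 the electrophilic end. It reasoned that the azide would be the electron-rich partner, but mistakenly put its donor density on the terminal nitrogen N2, whereas an azide's nucleophilic end is the substituted nitrogen, here N8. From that mistaken premise, the forecaster thought that N8 would be the poorer nucleophile and that the pairing of N8 with C1 would be mismatched in charge. The forecaster expected that the nitro-bearing carbon at substituted nitrogen path would have the lower barrier.

Here the level is ωB97M-V/def2-TZVP//B3LYP-D3(BJ)/def2-SVP in the gas phase, energies are told in electronic energy and a barrier is measured from the separated molecules, save where something else is named. On the two barriers, the blind forecast that the nitro-bearing carbon at substituted nitrogen path would have the lower barrier does not hold: the barrier in electronic energy above the separated molecules at ωB97M-V/def2-TZVP//B3LYP-D3(BJ)/def2-SVP in the gas phase on the nitro-bearing carbon at substituted nitrogen path, 15.4 kcal/mol, and that on the nitro-bearing carbon at terminal nitrogen path, 15.7 kcal/mol, are about the same.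

Let us now walk each path up to its saddle point and look at the forming bonds. Bond orders are Wiberg bond orders in the IAO basis, at B3LYP-D3(BJ)/def2-SVP. Take the pairing of N8 with C1 and N2 with C9. N8-C1 at the transition state of the nitro-bearing carbon at terminal nitrogen path, 2.11 Å, is shorter than N2-C9, 2.19 Å. In bond order, N8-C1 has made 36% of its change in bond order at the transition state of the nitro-bearing carbon at terminal nitrogen path, and N2-C9 has made 32% of its change in bond order. N8-C1 and N2-C9 are about equally far along at the transition state of the nitro-bearing carbon at terminal nitrogen path.

Now the pairing of N8 with C9 and N2 with C1, with the same two questions of length and bond order. N2-C1 at the transition state of the nitro-bearing carbon at substituted nitrogen path, 2.03 Å, is shorter than N8-C9, 2.19 Å. Turning to bond order, N8-C9 has made 28% of its change in bond order at the transition state of the nitro-bearing carbon at substituted nitrogen path, and N2-C1 has made 42% of its change in bond order.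

Both saddle points now stand on the board, each with its two forming bonds. How far has each path come overall? The transition state is early in both paths.

Next we set the two barriers side by side. In the calculation, the barrier in electronic energy above the separated molecules at ωB97M-V/def2-TZVP//B3LYP-D3(BJ)/def2-SVP in the gas phase of the nitro-bearing carbon at terminal nitrogen path and that of the nitro-bearing carbon at substituted nitrogen path lie 0.3 kcal/mol apart, which counts as about the same. The nitro-bearing carbon at substituted nitrogen path and the nitro-bearing carbon at terminal nitrogen path lie too close to name a winner.

Beyond the saddle points lie the two fused products, `N#Cc1cccc(N2N=N[C@@]3([N+](=O)[O-])CCC[C@@H]23)c1` and `N#Cc1cccc(N2N=N[C@H]3CCC[C@]32[N+](=O)[O-])c1`, in that order. What does the calculation give for the two reactions as a whole? The reaction energy in electronic energy between the separate, relaxed molecules of the two sides at ωB97M-V/def2-TZVP//B3LYP-D3(BJ)/def2-SVP in the gas phase on the nitro-bearing carbon at substituted nitrogen path, -34.1 kcal/mol, and that on the nitro-bearing carbon at terminal nitrogen path, -33.7 kcal/mol, are about the same.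

The calculation holds one further pair of barriers for the board. The barrier in electronic energy above the separated molecules at B3LYP-D3(BJ)/def2-SVP in the gas phase on the nitro-bearing carbon at substituted nitrogen path, 8.7 kcal/mol, is lower than that on the nitro-bearing carbon at terminal nitrogen path, 10.4 kcal/mol.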